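`C[C@@:2]12[C@@H](CC#N)C[C@@H:4]([CH:1]=[N:7]1)[N:6]=[N:5]2`

The question is what becomes of the barrier of the step below when its energy is taken at other levels on the structures optimised at one level.

The reactant carries a methyl group on C2, and the ring carbon next to C2 bears a cyanomethyl group. C4 carries a hydrogen and is joined to a ring methylene group. C1 carries one hydrogen and is double-bonded to N7, while N5 and N6 form a nitrogen-nitrogen double bond that bridges C2 and C4. The step as drawn is `C[C@@:2]12[C@@H](CC#N)C[C@@H:4]([CH:1]=[N:7]1)[N:6]=[N:5]2>>C[C:2]1=[N:7][CH:1]=[CH:4]C[C@@H]1CC#N.[N:6]#[N:5]`.

As drawn, from left to right, this step is a retro-Diels-Alder loss of dinitrogen from the bicyclic adduct of an azine and an alkene.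

Read from the two sides, C2-N5 and N6-C4 break, and N5-N6 leaves as the triple bond of dinitrogen. In the same step, C2-N7 rises to a double bond, C4-C1 rises to a double bond and C1-N7 drops to a single bond. The product ring has six members: C2, N7, C1, C4, the methylene carbon and the carbon bearing the cyanomethyl group.

The saddle point and the minima on both sides were optimised at B3LYP-D3(BJ)/def2-SVP, and each other level is a single point on those geometries. How far does each other level move the barrier from its value at the geometry's own level? What barrier stands at each level, and what reaction energy?

Unless something else is named, an energy here is an electronic energy at B3LYP-D3(BJ)/def2-SVP in the gas phase, and a barrier is counted from the reactant at its lowest located minimum.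

The four other levels come in turn. Set against B3LYP-D3(BJ)/def2-SVP, B3LYP/6-31G(d)//B3LYP-D3(BJ)/def2-SVP moves the barrier, counted from the reactant at its lowest located minimum, by 0.5 kcal/mol, which counts as about the same, both in electronic energy in the gas phase. The next level differs from that one in both functional and basis set. Set against B3LYP-D3(BJ)/def2-SVP, M06-2X/def2-TZVP//B3LYP-D3(BJ)/def2-SVP raises the barrier, counted from the reactant at its lowest located minimum, by 2.1 kcal/mol, both in electronic energy in the gas phase. The level after that keeps this basis set and changes the functional. Set against B3LYP-D3(BJ)/def2-SVP, ωB97M-V/def2-TZVP//B3LYP-D3(BJ)/def2-SVP raises the barrier, counted from the reactant at its lowest located minimum, by 3.5 kcal/mol, both in electronic energy in the gas phase. The last level has a functional and a basis set of its own. Set against B3LYP-D3(BJ)/def2-SVP, ωB97X-D/6-311+G(d,p)//B3LYP-D3(BJ)/def2-SVP raises the barrier, counted from the reactant at its lowest located minimum, by 3.8 kcal/mol, both in electronic energy in the gas phase.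

Now the barriers themselves, in the same order of levels, with the geometry's own level at the head. On the geometries optimised at B3LYP-D3(BJ)/def2-SVP, the saddle point's and those of the minima on both sides, the barrier in electronic energy above the reactant at its lowest located minimum in the gas phase comes to 7.2 kcal/mol at B3LYP-D3(BJ)/def2-SVP, 6.6 kcal/mol at B3LYP/6-31G(d), 9.3 kcal/mol at M06-2X/def2-TZVP, 10.6 kcal/mol at ωB97M-V/def2-TZVP and 10.9 kcal/mol at ωB97X-D/6-311+G(d,p).

The reaction energies come in that order too. At the head stands a reaction energy of -32.5 kcal/mol in electronic energy between the separate, relaxed molecules of the two sides at B3LYP-D3(BJ)/def2-SVP in the gas phase. Next comes a reaction energy of -36.2 kcal/mol in electronic energy between the separate, relaxed molecules of the two sides at B3LYP/6-31G(d)//B3LYP-D3(BJ)/def2-SVP in the gas phase. The third entry is a reaction energy of -37.3 kcal/mol in electronic energy between the separate, relaxed molecules of the two sides at M06-2X/def2-TZVP//B3LYP-D3(BJ)/def2-SVP in the gas phase. Then the step shows a reaction energy of -35.2 kcal/mol in electronic energy between the separate, relaxed molecules of the two sides at ωB97M-V/def2-TZVP//B3LYP-D3(BJ)/def2-SVP in the gas phase. The series ends with a reaction energy of -34.2 kcal/mol in electronic energy between the separate, relaxed molecules of the two sides at ωB97X-D/6-311+G(d,p)//B3LYP-D3(BJ)/def2-SVP in the gas phase.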